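The bonds to make and the bonds to rework can be read off the labels in `C[C:5](=[O:7])[C:4](C(F)F)=[C:1]=[O:6].CO[C:2]#[CH:9]>>CO[c:2]1[o:7][c:5](C)[c:4](C(F)F)[c:1](=[O:6])[cH:9]1`. As drawn, from left to right, this step is a [4+2] cycloaddition of an alpha-oxoketene with an alkyne to a 4H-pyran-4-one. Two bonds form, O7-C2 and C1-C9, and none is broken outright. The alpha-oxoketene `C[C:5](=[O:7])[C:4](=[C:1]=[O:6])C(F)F` has C4 between two carbons: the ketene carbon C1, which bears O6, and the ketone carbon C5, which bears O7 and a methyl group. C4 itself carries a difluoromethyl group. The alkyne `[CH:9]#[C:2]OC` has a methoxy group on C2 and a hydrogen on C9. The ketone oxygen O7 takes up the methoxy-bearing carbon C2, and the ketene carbon C1 takes up C9, the alkyne end with the hydrogen. O7-C5 drops to a single bond, C4-C1 drops to a single bond, C5-C4 rises to a double bond, and the triple bond C2-C9 becomes a double bond. The product `CO[c:2]1[cH:9][c:1](=[O:6])[c:4](C(F)F)[c:5](C)[o:7]1` is a six-membered ring of C2, O7, C5, C4, C1 and C9, with O7 as its ring oxygen and O6 as the ketone oxygen on C1. Every structure stays as optimised in the gas phase; a solvent model changes the energy alone; all barriers rest on electronic energies from B3LYP-D3(BJ)/def2-SVP; the zero of every barrier is the separated molecules. In the gas phase this step's barrier is 2.8 kcal/mol; in a conductor-like polarizable continuum model of acetonitrile it is 5.9 kcal/mol, and the shift is +3.1 kcal/mol. Taking the 277 counted steps of the class together, the shifts centre on a median of +2.6 kcal/mol, with eight of ten inside +1.4 kcal/mol to +3.3 kcal/mol; this step is one of the counted; it lies within that span. With a further step of the class in view, the estimate of the barrier in the conductor-like model of acetonitrile is the value in the gas phase plus 2.6 kcal/mol, in most cases within 1.2 kcal/mol, the span's greatest distance from the median; what the margin covers is the shift's spread among the counted steps, not a model's error. With this step's own numbers the rule reads 2.8 kcal/mol plus 2.6 kcal/mol, or 5.4 kcal/mol, while the conductor-like model of acetonitrile gives 5.9 kcal/mol, so that 0.5 kcal/mol lies between the two, inside the margin; with nothing added the gap would be 3.1 kcal/mol.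

How often such an estimate holds was counted on some computed cases of the class; for further cases it may hold less often.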